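Note to self: one saddle point, several levels.

Start with the partners. In `C=C/[CH:8]=[N+:6](/C)[O-:9]`, C8 carries a vinyl group and a hydrogen, N6 carries a methyl group and the formal positive charge, and O9 carries the formal negative charge. In `FC[C:3]#[CH:5]`, C3 carries the fluoromethyl group and C5 carries a hydrogen at the end of the triple bond. Drawn through, the step reads `C=C/[CH:8]=[N+:6](/C)[O-:9].FC[C:3]#[CH:5]>>C=C[C@H:8]1[N:6](C)[O:9][C:3](CF)=[CH:5]1`. C8-C5 and O9-C3 are the new bonds, C8-N6 drops to a single bond, C3-C5 drops to a double bond, and the drawn product holds a five-membered ring of C8, N6, O9, C3 and C5, with the vinyl group still on C8 and the fluoromethyl group still on C3. The step drawn here, read from left to right, is a 1,3-dipolar cycloaddition of a nitrone to an alkyne.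

The saddle point, whose reacting atoms form a ring of five atoms, and the minima on both sides were optimised at B3LYP-D3(BJ)/def2-SVP in the gas phase; every other level here is a single point on those geometries. What is open? How high is the barrier at the geometry's own level, what does each other level give on the same structures, and how far does each one stand from the geometry's own level? And what becomes of the reaction energy?

Unless the sentence names something else, read every energy as electronic energy at B3LYP-D3(BJ)/def2-SVP in the gas phase and every barrier as measured from the separated molecules. The reference for everything below is a barrier of 8.0 kcal/mol above the separated molecules, in electronic energy at B3LYP-D3(BJ)/def2-SVP in the gas phase. The first single point on the same structures has a barrier of 13.8 kcal/mol above the separated molecules, in electronic energy at B3LYP/6-31G(d)//B3LYP-D3(BJ)/def2-SVP in the gas phase. Next comes a barrier of 14.7 kcal/mol above the separated molecules, in electronic energy at B3LYP/def2-SVP//B3LYP-D3(BJ)/def2-SVP in the gas phase. Another single point carries a barrier of 13.2 kcal/mol above the separated molecules, in electronic energy at M06-2X/def2-TZVP//B3LYP-D3(BJ)/def2-SVP in the gas phase. The step then shows a barrier of 10.3 kcal/mol above the separated molecules, in electronic energy at PBE0-D3(BJ)/def2-TZVP//B3LYP-D3(BJ)/def2-SVP in the gas phase. The remaining single point brings a barrier of 10.0 kcal/mol above the separated molecules, in electronic energy at ωB97X-D/def2-SVP//B3LYP-D3(BJ)/def2-SVP in the gas phase.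

Now the other end of the step, the product `C=C[C@@H]1C=C(CF)ON1C` against the two reactants. The geometry's own level has a reaction energy that comes to -44.9 kcal/mol between the separate, relaxed molecules of the two sides, in electronic energy at B3LYP-D3(BJ)/def2-SVP in the gas phase. The first single point carries a reaction energy that comes to -40.9 kcal/mol between the separate, relaxed molecules of the two sides, in electronic energy at B3LYP/6-31G(d)//B3LYP-D3(BJ)/def2-SVP in the gas phase. Next comes a reaction energy that comes to -39.3 kcal/mol between the separate, relaxed molecules of the two sides, in electronic energy at B3LYP/def2-SVP//B3LYP-D3(BJ)/def2-SVP in the gas phase. Then there is a reaction energy that comes to -44.5 kcal/mol between the separate, relaxed molecules of the two sides, in electronic energy at M06-2X/def2-TZVP//B3LYP-D3(BJ)/def2-SVP in the gas phase. Another single point has a reaction energy that comes to -46.7 kcal/mol between the separate, relaxed molecules of the two sides, in electronic energy at PBE0-D3(BJ)/def2-TZVP//B3LYP-D3(BJ)/def2-SVP in the gas phase. The remaining one brings a reaction energy that comes to -51.3 kcal/mol between the separate, relaxed molecules of the two sides, in electronic energy at ωB97X-D/def2-SVP//B3LYP-D3(BJ)/def2-SVP in the gas phase.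

Back to the barrier, with each single point beside the level of the geometry, in the same order. To begin with, set against B3LYP-D3(BJ)/def2-SVP, B3LYP/6-31G(d)//B3LYP-D3(BJ)/def2-SVP raises the barrier, counted from the separated molecules, by 5.8 kcal/mol; both barriers are in electronic energy in the gas phase. Here the dispersion term comes in as well: at B3LYP-D3(BJ)/def2-SVP, in electronic energy, the D3(BJ) dispersion term lowers the barrier, counted from the separated molecules, by 6.7 kcal/mol. Next, set against B3LYP-D3(BJ)/def2-SVP, M06-2X/def2-TZVP//B3LYP-D3(BJ)/def2-SVP raises the barrier, counted from the separated molecules, by 5.2 kcal/mol; both barriers are in electronic energy in the gas phase. Then, set against B3LYP-D3(BJ)/def2-SVP, PBE0-D3(BJ)/def2-TZVP//B3LYP-D3(BJ)/def2-SVP raises the barrier, counted from the separated molecules, by 2.3 kcal/mol; both barriers are in electronic energy in the gas phase. To close, set against B3LYP-D3(BJ)/def2-SVP, ωB97X-D/def2-SVP//B3LYP-D3(BJ)/def2-SVP raises the barrier, counted from the separated molecules, by 2.0 kcal/mol; both barriers are in electronic energy in the gas phase.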